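Bonds to make and break, straight from the drawing: `C[C:9](C)=[N+:6](C(F)(F)F)[BH3-:5]>>C[CH:9](C)[N:6](C(F)(F)F)[BH2:5]`. The reactant is one molecule, with boron B5 joined directly to nitrogen N6. B5 carries three hydrogens, H5 among them, and has the formal negative charge. N6 has the formal positive charge and, besides B5, carries a trifluoromethyl group. C9 is the imine carbon, doubly bonded to N6, and two methyl groups sit on it. In this one step H5 travels from boron to carbon: H5-C9 forms, B5-H5 breaks, and C9-N6 drops to a single bond. The product is a neutral molecule with no formal charges left: C9 now bears the former H5 beside its two methyl groups, which makes an isopropyl group on N6, and B5 has two hydrogens left.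

The numbers of 57 reactions of our own computing, each, as drawn, a hydride shift from boron to carbon in the Lewis adduct of a borane and an imine, stand together on a card (a summary in numbers, counted over reactions of one class) of this reaction's class; these reactions all start from the adduct of borane, dimethylborane, or another borane with a hydrogen on boron, and the N-methylimine of cyclobutanone, an imine of formaldehyde, an imine of acetone, or an N-methyl ketimine with two identical carbon groups on the imine carbon, and have their barrier counted from that adduct, not from the free reactants. A barrier counts from the minimum at the reactant end of the path; all energies are electronic, at ωB97M-V/def2-TZVP//B3LYP-D3(BJ)/def2-SVP in the gas phase. Eight of ten barriers of the card lie between 20.9 kcal/mol and 28.8 kcal/mol; the median is 25.1 kcal/mol. Tried on its own members, each left out in turn, the median of the others misses the calculated barrier by 2.6 kcal/mol on the mean; 49% of these estimates lie within two kcal/mol. This reaction's own estimate, made without it, is 25.1 kcal/mol. For this reaction the calculation gives a barrier of 16.5 kcal/mol. Against the card's middle eight tenths this barrier lies under the span's lower end. The estimate is 8.6 kcal/mol too high; this miss is larger than the card's mean error, 2.6 kcal/mol. At the saddle point, H5-C9 spans 1.88 Å to 1.99 Å over the card's middle eight tenths, is estimated at 1.92 Å and calculated at 2.05 Å; B5-H5 spans 1.25 Å to 1.27 Å over the card's middle eight tenths, is estimated at 1.26 Å and calculated at 1.25 Å.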